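Student: Can you take me through what happens to this ring, bond by bond, and how high the climb is?

Tutor: Gladly. We start from the drawing and read it atom by atom. Here is the reaction as drawn, with labels on the reacting atoms: `COC(=O)[C:7]1=[C:4](c2cccc(F)c2)[O:10][C:2](=[O:5])[C:6]1=[O:3]>>COC(=O)[C:7]([C:4](c1cccc(F)c1)=[O:10])=[C:6]=[O:3].[C-:2]#[O+:5]`. The step drawn here, read from left to right, is a loss of carbon monoxide from a furan-2,3-dione to an alpha-oxoketene.

The reactant holds a five-membered ring. Going round it, the ring atoms are C7, C4, O10, C2 and C6. C7 carries the methyl ester group, and a double bond joins it to C4. C4 carries the fluorophenyl group and is also bonded to the ring oxygen O10. O10 is bonded to C2, which bears O5 as a carbonyl oxygen. C2 is bonded to C6, which bears O3 as a second carbonyl oxygen, and C6 is also bonded to C7. So C2 and C6 are neighbouring carbonyl carbons, and O10 is the other ring neighbour of C2.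

The product side has two species: C2 and O5 alone as one molecule, and an open chain that holds all the other atoms. In that chain C7 bears the ester group and is joined to both C4 and C6. C4 has O10 as its carbonyl oxygen, and C6 bears O3. As drawn, two bonds break: O10-C2 and C2-C6. Both are bonds of C2. O10-C4 rises to a double bond, C6-C7 rises to a double bond, C2-O5 rises to a triple bond, and C7-C4 drops to a single bond.

Two conventions for the walk along the path. Barriers are counted from the minimum at the reactant end of the path; unless something else is named they are given in electronic energy, in the gas phase, at B3LYP-D3(BJ)/def2-SVP. Charges are IAO charges and bond orders are Wiberg bond orders in the IAO basis.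

Now watch the two bonds of C2, O10-C2 and C2-C6. At 24% of the stretch of the path in which the bonds change the electronic energy at B3LYP-D3(BJ)/def2-SVP in the gas phase is 23.3 kcal/mol above the minimum at the reactant end of the path, with O10-C2 at 1.80 Å (bond order 0.51), C2-C6 at 1.76 Å (0.70).

Do O10-C2 and C2-C6 change together or one after the other? Along the path O10-C2 changes before C2-C6. O10-C2 is half changed at 25% of the stretch of the path in which the bonds change, and C2-C6 is half changed at 42% of that stretch. The path runs in one stage.

Where does the transition state lie? The transition state comes at 48% of the stretch of the path in which the bonds change.

How far have the bond changes come at that saddle point? Judged by how far the bond changes have come at the transition state, 67% on average (under 40% early, over 60% late), the transition state is late; the per cent of the stretch says where it lies on the way, which is another measure.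

Which of the two bonds of C2 has come further there? At the transition state, C2-C6 is less advanced than O10-C2.

And how high is the climb to it? The calculation gives a 30.7 kcal/mol barrier in electronic energy above the minimum at the reactant end of the path at B3LYP-D3(BJ)/def2-SVP in the gas phase. Beside it stands a 27.5 kcal/mol barrier in electronic energy above the minimum at the reactant end of the path at ωB97M-V/def2-TZVP//B3LYP-D3(BJ)/def2-SVP in the gas phase.

Now O10-C2 and C2-C6 once more, beyond the saddle point. At 50% of the stretch of the path in which the bonds change the electronic energy at B3LYP-D3(BJ)/def2-SVP in the gas phase is 30.7 kcal/mol above the minimum at the reactant end of the path, with O10-C2 at 2.09 Å (bond order 0.22), C2-C6 at 2.10 Å (0.34).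

At 50% of that stretch the path is not yet at its end: the energy there lies 12.4 kcal/mol above the minimum at the product end of the path. The calculation puts the step at a reaction energy of 18.3 kcal/mol in electronic energy between the minima at the two ends of the path at B3LYP-D3(BJ)/def2-SVP in the gas phase. B3LYP-D3(BJ)/def2-SVP puts this step's reaction energy too high: on the same geometries ωB97M-V/def2-TZVP gives +9.1 kcal/mol.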